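Shown `[H]/[N:5]=[N:6]/[CH:3]1[CH2:7][CH2:4]1>>[NH2:5]/[N:6]=[CH:3]\[CH:7]=[CH2:4]`, the forecaster thought of a retro-ene fragmentation with the cyclopropane ring as the sigma partner. As drawn, the diazene is bonded through N6 to C3 of a three-membered ring made of C3, C7 and C4, and H7 is bonded to C7. In the product, the former H7 is bonded to N5 and the ring is open. N5-H7 forms, C7-H7 breaks and C3-C4 breaks. C7-C4 rises to a double bond, C3-N6 rises to a double bond and N5-N6 drops to a single bond. The atoms N5, N6, C3, C4, C7 and H7 form a ring of six atoms at the transition state.

The forecaster pictured a pericyclic, concerted motion, neither radical nor ionic. It reasoned that N5 should be a good acceptor of the hydrogen. The forecaster argued that the pi electrons of a polarized nitrogen-nitrogen double bond should flow toward the incoming N5-H7 bond. The forecaster judged the bent cyclopropane bond C3-C4 to be weak and cheap to break. Nothing on the reacting atoms beyond the diazene and the ring was thought to stabilize or destabilize the path. The forecaster concluded that opening the ring should lower the barrier relative to an ordinary acyclic retro-ene. For the geometry, the forecaster thought that the hydrogen transfer should be the heavy part of the motion. It expected H7 to stand near the midpoint of its passage from C7 to N5, with C7-H7 stretched and N5-H7 still long. The forecaster concluded that the transition state should be central.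

For the energies that follow, the level is ωB97M-V/def2-TZVP//B3LYP-D3(BJ)/def2-SVP in the gas phase and the energies are given in electronic energy, unless something else is named; a barrier is counted from the minimum at the reactant end of the path. For the step as a whole, the calculation gives a reaction energy in electronic energy between the minima at the two ends of the path at ωB97M-V/def2-TZVP//B3LYP-D3(BJ)/def2-SVP in the gas phase that comes to -8.3 kcal/mol. The climb to the transition state comes out as a 54.2 kcal/mol barrier in electronic energy above the minimum at the reactant end of the path at ωB97M-V/def2-TZVP//B3LYP-D3(BJ)/def2-SVP in the gas phase. The blind forecast of 28.0 kcal/mol for the barrier in electronic energy above the minimum at the reactant end of the path at ωB97M-V/def2-TZVP//B3LYP-D3(BJ)/def2-SVP in the gas phase came out 26.2 kcal/mol too low.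

The geometry comes next, starting with the bond that H7 leaves. The optimised structures have C7-H7 measuring 1.09 Å at the reactant end of the path and C7-H7 measuring 1.88 Å at the transition state. The forecast of 1.32 Å for C7-H7 came out 0.56 Å too short. On the nitrogen side, the path ends with N5-H7 measuring 1.02 Å at the product end of the path, and the transition state has N5-H7 measuring 1.09 Å at the transition state. The forecast of 1.38 Å for N5-H7 came out 0.29 Å too long. The ring bond goes from C3-C4 measuring 1.52 Å at the reactant end of the path to C3-C4 measuring 1.68 Å at the transition state.

The saddle point carries a single imaginary frequency of 294i cm-1. Read bond by bond, of the stretching of the three forming and breaking bonds in the imaginary mode, C7-H7 makes up 77%. For the ring bond, of the stretching of the three forming and breaking bonds in the imaginary mode, C3-C4 makes up 17%. For the bond to nitrogen, of the stretching of the three forming and breaking bonds in the imaginary mode, N5-H7 makes up 5%.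

Lengths leave open how far each bond has travelled, and the electronic measures speak to that. Here charges are IAO charges and bond orders are Wiberg bond orders in the IAO basis, at B3LYP-D3(BJ)/def2-SVP. The migrating hydrogen goes from a charge of 0.15 e on H7 at the reactant end of the path to a charge of 0.23 e on H7 at the transition state. The carbon it leaves goes from a charge of -0.26 e on C7 at the reactant end of the path to a charge of -0.39 e on C7 at the transition state. The three forming and breaking bonds stand at a bond order of 0.74 for N5-H7, a bond order of 0.16 for C7-H7 and a bond order of 0.66 for C3-C4. The three bonds that change order stand at a bond order of 1.26 for C7-C4, a bond order of 1.35 for C3-N6 and a bond order of 1.40 for N5-N6.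

On the course of the step, the path has a single stage. In the hydrogen's passage, along the path C7-H7 and N5-H7 change together, and along the path C3-C4 lags behind C7-H7. In terms of progress, N5-H7 stands at 83% of its change in bond order at the transition state, and C7-H7 stands at 83% of its change in bond order. For the ring bond, C3-C4 stands at 29% of its change in bond order. The structure has a synchronicity of 0.73 at the transition state. Over the whole set, the three forming and breaking bonds have made 65% of their change in bond order on average at the transition state. As for the overall look of the saddle point, the blind forecast that the transition state would be central does not hold: this is a late transition state.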